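`CCC(=O)c1cccc([C:8]#[N+:6][S-:2])c1.[CH:9]#[CH:5]`

The bonds to make are C8-C9 and S2-C5, and nothing is broken outright in the reaction as drawn: `CCC(=O)c1cccc([C:8]#[N+:6][S-:2])c1.[CH:9]#[CH:5]>>CCC(=O)c1cccc(-[c:8]2[n:6][s:2][cH:5][cH:9]2)c1`. The step drawn here, read from left to right, is a 1,3-dipolar cycloaddition of a nitrile sulfide to an alkyne.

The nitrile sulfide is `CCC(=O)c1cccc([C:8]#[N+:6][S-:2])c1`. Its reacting unit is a chain of three atoms: C8 is triple-bonded to N6, N6 carries a formal positive charge, and S2, bonded to N6, carries a formal negative charge. C8 and S2 are the two ends of that chain, and each takes one new bond. N6 stands in the middle and takes none. C8 bears a benzene ring and no hydrogen. That ring has one further substituent, a propanoyl group, which stands meta to C8. This ketone side chain carries no reaction labels and is drawn the same on both sides of the arrow. S2 has no substituent of its own, and N6 is its one neighbour.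

The other partner is acetylene, `[CH:9]#[CH:5]`, with C9 and C5 joined by a triple bond. Each of these carbons bears one hydrogen and nothing else, so the two ends are the same as drawn, and the labels simply record that C9 goes to C8 and C5 goes to S2. C8-N6 is drawn as a triple bond on the left and as a ring bond on the right, and the same holds for C9-C5.

The product is `CCC(=O)c1cccc(-[c:8]2[cH:9][cH:5][s:2][n:6]2)c1`, with a new five-membered ring made up of C8, N6, S2, C5 and C9, and neither formal charge remains. C8 now bears the benzene ring, N6 and C9, while C9 and C5 each keep their hydrogen, and C5 is bonded to S2.

Counted from the separated molecules: electronic energies, gas phase, geometries from B3LYP-D3(BJ)/def2-SVP throughout. -6.3 kcal/mol: by so much this step's barrier moves from B3LYP/def2-SVP, 13.9 kcal/mol, to B3LYP-D3(BJ)/def2-SVP, 7.6 kcal/mol. The class's own record, 322 steps computed alike: a median move of -8.1 kcal/mol, eight of ten from -10.0 kcal/mol to -6.3 kcal/mol: this step lies at the upper edge of that span. In eight of ten or more of these steps the class's median, added to the barrier at B3LYP/def2-SVP, gave the barrier at B3LYP-D3(BJ)/def2-SVP to within 1.9 kcal/mol: on a next step of the class computed alike allow for that much. This step's own sum, 5.8 kcal/mol, misses its barrier at B3LYP-D3(BJ)/def2-SVP by 1.8 kcal/mol: within the allowance; without the median added the miss is 6.3 kcal/mol; this step is itself among the 322 steps counted.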